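What happens, bond by bond, in `C[CH:7]=[N+:4]=[N-:1].c1ccc([N:3]=[C:2]=[S:8])cc1>>C[C@H:7]1[N:4]=[N:1]/[C:2](=[N:3]/c2ccccc2)[S:8]1`, and how high is the climb?

Start with the frontier orbitals of the two molecules. Partner A is `C[CH:7]=[N+:4]=[N-:1]`, which bears N1, N4 and C7, and partner B is `[S:8]=[C:2]=[N:3]c1ccccc1`, which bears C2, N3 and S8. The calculation places the HOMO of partner A at -5.7 eV at B3LYP-D3(BJ)/def2-SVP and the LUMO of partner A at -1.2 eV at B3LYP-D3(BJ)/def2-SVP. Beside them stand the HOMO of partner B at -6.4 eV at B3LYP-D3(BJ)/def2-SVP and the LUMO of partner B at -1.4 eV at B3LYP-D3(BJ)/def2-SVP. Which pairing of a filled orbital with an empty one lies closer? Here, the gap from the HOMO of partner A to the LUMO of partner B at B3LYP-D3(BJ)/def2-SVP, 4.3 eV, is smaller than the gap from the HOMO of partner B to the LUMO of partner A at B3LYP-D3(BJ)/def2-SVP, 5.2 eV.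

Now read the structures. In partner A, C7 bears a methyl group and is joined to N4, and N4 to the end atom N1. In partner B, C2 stands between S8 and N3, and N3 bears a phenyl group. Two bonds form, C7-S8 and N1-C2. C7-N4 and S8-C2 each drop to a single bond. The product, `C[C@H]1N=N/C(=N/c2ccccc2)S1`, holds a five-membered ring. The step drawn here, read from left to right, is a 1,3-dipolar cycloaddition of a diazo compound to an isothiocyanate. This way round at the carbon-sulfur double bond is one of several ways in which these two partners could add: at either double bond of the isothiocyanate group, and either way round at each; calculation alone does not settle which way such partners take in an experiment.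

How long are the two new bonds at the transition state? The optimised structure has 2.56 Å for C7-S8 and 2.02 Å for N1-C2 at the transition state. Then come C7-S8 measuring 1.84 Å at the product end of the path and N1-C2 measuring 1.45 Å.

To go beyond lengths, take this convention: bond orders are Wiberg bond orders in the IAO basis and charges are IAO charges, at B3LYP-D3(BJ)/def2-SVP. How far has each new bond come? In the calculation, C7-S8 stands at 31% of its change in bond order at the transition state, and N1-C2 stands at 38% of its change in bond order. Where does that place the saddle point on the path? Here, on average the two forming bonds stand at 34% of their change in bond order, and the saddle point is early. Does the path pause at an intermediate? The path has a single stage.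

Does charge move at the two atoms of the new N1-C2 bond? Partner A shows -0.19 e on N1 at the reactant end of the path, then -0.07 e on N1 at the transition state. Partner B shows 0.06 e on C2 at the reactant end of the path, then 0.02 e on C2 at the transition state.

So how high is the climb? Unless something else is named, an energy here is a free energy (low modes after Grimme, 1 atm) at ωB97M-V/def2-TZVP on geometries from B3LYP-D3(BJ)/def2-SVP in the gas phase and a barrier is counted from the complex of the two partners. On that footing the calculation arrives at a 25.6 kcal/mol barrier at ωB97M-V/def2-TZVP//B3LYP-D3(BJ)/def2-SVP in the gas phase, in free energy (low modes after Grimme, 1 atm), above the complex of the two partners.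

What does it cost to bend each partner into shape? Here, the electronic distortion energy of partner B at B3LYP-D3(BJ)/def2-SVP in the gas phase, 19.2 kcal/mol, is larger than that of partner A, 16.4 kcal/mol. Set against that cost stands an electronic interaction energy of -18.3 kcal/mol between the two distorted partners at the transition state at B3LYP-D3(BJ)/def2-SVP in the gas phase.

Where does the step end? The path closes with a -12.8 kcal/mol reaction energy at ωB97M-V/def2-TZVP//B3LYP-D3(BJ)/def2-SVP in the gas phase, in free energy (low modes after Grimme, 1 atm), between the minima at the two ends of the path.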